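Question: what is the barrier of this step, and what does that figure depend on?

Read from the structures, the step is `COC(=O)[C:8]#[N+:4][S-:7].C/[CH:6]=[N:9]/C>>COC(=O)[C:8]1=[N:4][S:7][N:9](C)[C@@H:6]1C`. On the left, C8 carries the methyl ester group and is triple-bonded to N4, which bears a formal positive charge. N4 is bonded to S7, which bears a formal negative charge. In the other partner, C6 carries a methyl group and a hydrogen and is double-bonded to N9, which carries a methyl group. Two bonds form, C8-C6 and S7-N9. C8-N4 is drawn triple on the left and double on the right, and C6-N9 drops to a single bond. The product holds a five-membered ring. As drawn, from left to right, this step is a 1,3-dipolar cycloaddition of a nitrile sulfide to an imine. This way round is one of two ways in which these two partners could add; calculation alone does not settle which way such partners take in an experiment.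

How high is the barrier? From which starting point is it counted, and how does the figure vary from one level to another? Unless something else is named, an energy here is an electronic energy at ωB97M-V/def2-TZVP on geometries from B3LYP-D3(BJ)/def2-SVP in the gas phase and a barrier is counted from the separated molecules. For the saddle point of this step, the calculation gives a barrier of 14.3 kcal/mol above the separated molecules, in electronic energy at ωB97M-V/def2-TZVP//B3LYP-D3(BJ)/def2-SVP in the gas phase.

The two partners also form a complex, and this minimum is a second starting point. Counted from there, the saddle point stands at a barrier of 16.9 kcal/mol above the complex of the two partners, in electronic energy at ωB97M-V/def2-TZVP//B3LYP-D3(BJ)/def2-SVP in the gas phase. How far apart do the two zeros lie on the level of the geometries? Counted from the complex of the two partners the barrier in electronic energy at B3LYP-D3(BJ)/def2-SVP in the gas phase is 5.2 kcal/mol higher than counted from the separated molecules. Keep basis-set superposition in mind: with a double-zeta basis, partners that sit close use each other's basis functions, so the complex and the saddle point both come out a few kcal/mol too low relative to the separated molecules.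

Now the structures stay as they are and only the level of the energy changes. On the geometries optimised at B3LYP-D3(BJ)/def2-SVP, the saddle point's and those of the minima on both sides, the barrier in electronic energy above the separated molecules in the gas phase comes to 9.2 kcal/mol at B3LYP-D3(BJ)/def2-SVP, 12.4 kcal/mol at B3LYP-D3(BJ)/def2-TZVP, 11.0 kcal/mol at PBE0-D3(BJ)/def2-TZVP and 14.3 kcal/mol at ωB97M-V/def2-TZVP. What is the shift of each level against the level of the geometries? From B3LYP-D3(BJ)/def2-SVP to B3LYP-D3(BJ)/def2-TZVP//B3LYP-D3(BJ)/def2-SVP the barrier, counted from the separated molecules, rises by 3.2 kcal/mol; both barriers are in electronic energy in the gas phase. On the same geometries, from B3LYP-D3(BJ)/def2-SVP to PBE0-D3(BJ)/def2-TZVP//B3LYP-D3(BJ)/def2-SVP the barrier, counted from the separated molecules, rises by 1.8 kcal/mol; both barriers are in electronic energy in the gas phase.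

Where does the step lead? It ends at the ring `COC(=O)C1=NSN(C)[C@@H]1C`. The step has a -26.4 kcal/mol reaction energy between the minima at the two ends of the path, in electronic energy at B3LYP-D3(BJ)/def2-SVP in the gas phase. It also has a -39.5 kcal/mol reaction energy between the minima at the two ends of the path, in electronic energy at ωB97M-V/def2-TZVP//B3LYP-D3(BJ)/def2-SVP in the gas phase.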